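Which bonds have to be made and broken in `CC(=O)[N-:6][N+:2](C)=[CH2:1].Clc1cccc([C:7]#[CH:5])c1>>CC(=O)[N:6]1[N:2](C)[CH2:1][CH:5]=[C:7]1c1cccc(Cl)c1`? As drawn, from left to right, this step is a 1,3-dipolar cycloaddition of an azomethine imine to an alkyne. Two bonds form, C1-C5 and N6-C7. Nothing breaks outright in the drawing, yet two bonds that are already there change their drawn order. C1-N2 drops to a single bond. C5-C7 is a triple bond in the alkyne and a double bond in the product.

What does the left-hand molecule bring to this? It is an open chain of three reacting atoms, running from C1 through N2 to N6. C1 is a methylene end, joined to N2 by a double bond. N2 carries a methyl group and a formal positive charge. N6 carries a formal negative charge and an acetyl group, bonded through its carbonyl carbon.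

And what does the other molecule bring? It is a terminal alkyne. C5 is its end, with one hydrogen. C7 carries a phenyl ring, and that ring has a chlorine at the meta position.

What is new in the product? You now have a five-membered ring made of N6, N2, C1, C5 and C7, and both formal charges are gone. N6 bears the acetyl group and N2 the methyl group, and the two nitrogens are ring neighbours. C1 is a ring methylene, C5 a ring carbon with one hydrogen, and C7 the ring carbon with the chlorophenyl group.

In this class two molecules meet at the saddle point; its barriers here are measured from the separated molecules, at B3LYP-D3(BJ)/def2-SVP, on that level's own geometries and harmonic frequencies, each gas ideal at 1 atm, 298.15 K. A free energy of activation holds more than the electronic barrier: the changes in zero-point energy and thermal enthalpy, and the entropy change times minus the temperature. This step shows 5.4 kcal/mol as electronic barrier and 18.0 kcal/mol in free energy, hence a correction of +12.6 kcal/mol. By itself the entropy term is +12.2 kcal/mol: two molecules that moved freely are one unit at the saddle point, and that motion is now vibration. Among 392 steps of this class the correction runs from +12.7 kcal/mol to +15.4 kcal/mol in four cases of five, with +13.9 kcal/mol as its median; the step told here lies under that range. Once 13.9 kcal/mol was added, the electronic barrier came within the margin, 1.5 kcal/mol, of the barrier in free energy in at least four of five counted steps; estimate a further step likewise. Checked on this step itself: 19.3 kcal/mol from the rule, 18.0 kcal/mol from the calculation, a distance of 1.3 kcal/mol, inside the margin; the margin is the greater distance from the median to an end of the range, so a step past the end nearer the median may still fall inside it.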